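I start with what is drawn. The two members share one partner, `C[C:7]#[C:3]c1ncco1`, an alkyne with a methyl group on C7 and an oxazole ring on C3. The other molecule carries the change. In the hydrogen member it is `[CH2:5]=[S+:4][O-:1]`, and C5 is a bare methylene end. In the cyanomethyl member it is `N#CC[C:5](CC#N)=[S+:4][O-:1]`, and C5 bears two cyanomethyl groups. So the change sits directly on a reacting atom. C5 gains a bond to C3, and O1 closes onto C7. C5-C3 and O1-C7 both form in the same step, and a ring of five atoms closes. C5-S4 drops to a single bond. C3-C7 goes from triple to double. In the cyanomethyl member, C5 ends up with no hydrogen on it at all.

What should the two groups do? From the structures one would expect the open methylene end to slide over C3 with little resistance. The forecaster reasoned that the two cyanomethyl arms must splay outward as C5 pyramidalizes, at a cost in energy. It thought the cyano groups would pull electron density from C5 and dull its attack on C3. The forecaster assumed that the two alkyl groups would stabilize the starting dipole, and that this stabilization would have to be given up on the way to the transition state. It expected the substituted partner to form a tighter complex with the alkyne, a deeper reference point for the barrier. The forecaster concluded that the hydrogen member should have the lower barrier by a clear margin.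

Unless something else is named, an energy here is an electronic energy at ωB97M-V/def2-TZVP on geometries from B3LYP-D3(BJ)/def2-SVP in the gas phase, and a barrier is counted from the complex of the two partners. Now the sign of the difference. The blind forecast that the hydrogen member would have the lower barrier holds: the barrier in electronic energy above the complex of the two partners at ωB97M-V/def2-TZVP//B3LYP-D3(BJ)/def2-SVP in the gas phase for the cyanomethyl member, 26.9 kcal/mol, is higher than that for the hydrogen member, 24.3 kcal/mol. On its size, the blind forecast of 5.0 kcal/mol for the gap by which the hydrogen member would lie below the other, both barriers taken in electronic energy above the complex of the two partners at ωB97M-V/def2-TZVP//B3LYP-D3(BJ)/def2-SVP in the gas phase, came out 2.4 kcal/mol too large. Read from one member to the other, the barrier in electronic energy above the complex of the two partners at ωB97M-V/def2-TZVP//B3LYP-D3(BJ)/def2-SVP in the gas phase of the cyanomethyl member lies 2.6 kcal/mol above that of the hydrogen member.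

Now the transition states. By bond order is meant the Wiberg bond order in the IAO basis, at B3LYP-D3(BJ)/def2-SVP. I ask about C5-C3 in each member, the bond on the atom with the change, and then about O1-C7 at the other end of the new ring. The transition state is early in both members. The two members are about the same in the mean share of their change in bond order that the two forming bonds have made, the share of its change in bond order that C5-C3 has made and the share of its change in bond order that O1-C7 has made, all at the transition state. One quantity remains at the saddle point, the evenness of the change across the bonds. The synchronicity at the transition state of the cyanomethyl member, 0.98, is larger than that at the transition state of the hydrogen member, 0.81.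

Where does each step end? The hydrogen member ends at `CC1=C(c2ncco2)CSO1`, the cyanomethyl member at `CC1=C(c2ncco2)C(CC#N)(CC#N)SO1`. The reaction energy in electronic energy between the minima at the two ends of the path at ωB97M-V/def2-TZVP//B3LYP-D3(BJ)/def2-SVP in the gas phase for the cyanomethyl member, -48.0 kcal/mol, is higher than that for the hydrogen member, -51.4 kcal/mol.

One last look at the two barriers, on the method that made the geometries. The hydrogen member has a barrier of 18.2 kcal/mol in electronic energy above the complex of the two partners at B3LYP-D3(BJ)/def2-SVP in the gas phase for the hydrogen member. The cyanomethyl member has a barrier of 20.8 kcal/mol in electronic energy above the complex of the two partners at B3LYP-D3(BJ)/def2-SVP in the gas phase for the cyanomethyl member.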